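Start with what the drawings say and nothing beyond them. The reactant is `[H]/N=[CH:1]\[C:5](=C)[C:7](N)=[C:2](N)N`. In it the imine carbon C1 is bonded to C5, and C5 also bears a terminal methylene group through a double bond. C5 is joined by a single bond to C7, which bears one amino group, and C7 is doubly bonded to C2, which bears two amino groups. The product is `[H]/N=[CH:1]\[C:2](N)(N)[C:7](N)=[C:5]=C`. Here C1 stands on C2, next to the two amino groups, while C5 is doubly bonded both to C7 and to the terminal methylene carbon.

What has to change to get from one drawing to the other? C2-C1 forms. C5-C1 breaks. C7-C5 rises to a double bond, and C7-C2 drops to a single bond. The imine carbon therefore moves from one end of the three-carbon chain C5, C7, C2 to the other end. The reacting atoms C1, C5, C7 and C2 form a ring of four atoms at the transition state.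

How high is the climb for such a shift? Before a number can mean anything, its convention has to be known: energies are given in electronic energy at ωB97M-V/def2-TZVP//B3LYP-D3(BJ)/def2-SVP in the gas phase, unless something else is named, and a barrier is counted from the minimum at the reactant end of the path. For this reaction the computed path has a barrier of 73.7 kcal/mol in electronic energy above the minimum at the reactant end of the path at ωB97M-V/def2-TZVP//B3LYP-D3(BJ)/def2-SVP in the gas phase. And where does the product end lie? The same path ends with a reaction energy of 18.6 kcal/mol in electronic energy between the minima at the two ends of the path at ωB97M-V/def2-TZVP//B3LYP-D3(BJ)/def2-SVP in the gas phase.

Now the sceptic's question: what was there to go on before this calculation existed? Only relatives of the reaction. What makes them relatives, and how many were counted?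

The members of the class share this much: C2-C1 forms, C5-C1 breaks, and C7-C5 and C7-C2 change their bond order, from one reactant molecule, in the RGD1 data set, computed anew at B3LYP-D3(BJ)/def2-SVP. Nothing else is shared by rule. The numbers of the class are counted over 55 of the reactions of this class from the RGD1 data set that we have computed anew, each with a path of our own that joins its two ends.

What do these relatives cost? Their barriers centre on a median barrier of the class of 66.0 kcal/mol in electronic energy above the minimum at the reactant end of the path. How wide is the spread toward the top? The upper end is marked by a 90th-percentile barrier of the class of 89.3 kcal/mol. Their energy balance has a median reaction energy of the class of 6.2 kcal/mol in electronic energy.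

What does the card say for the present case, and how did it do? Here the class card's estimate of 65.7 kcal/mol for the barrier in electronic energy above the minimum at the reactant end of the path at ωB97M-V/def2-TZVP//B3LYP-D3(BJ)/def2-SVP in the gas phase, made without this reaction, came out 8.0 kcal/mol too low. What trust does such an estimate earn across the counted reactions? The test by omission yields a mean absolute error of 13.1 kcal/mol for the card's own estimate of the barrier in electronic energy (the median of the other members), each member left out in turn.

The lengths remain. Where do the two changing bonds stand at the saddle points of the relatives? The forming bond spans from a 10th-percentile C2-C1 length of 1.73 Å at the transition states of the class to a 90th-percentile C2-C1 length of 2.38 Å. The breaking bond reaches a 90th-percentile C5-C1 length of 2.33 Å. For the forming bond of this reaction, the class card's estimate of 1.98 Å for C2-C1 at the transition state, made without this reaction, came out 0.24 Å too long. For the breaking bond, the class card's estimate of 1.96 Å for C5-C1 at the transition state, made without this reaction, came out 0.12 Å too long. What does this reaction's own saddle point have? The optimised structure has lengths of 1.74 Å for C2-C1 and 1.84 Å for C5-C1 at the transition state. Which of the two bonds has come further there? To ask that, a measure is needed: the bond orders are of Wiberg's kind, in the IAO basis, at B3LYP-D3(BJ)/def2-SVP. By that measure, at the transition state, C5-C1 is less advanced than C2-C1. As for its place along the path, the saddle point is central.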